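Question: which bonds change in `CC[S@:1](=O)[O:2][CH2:8][C:9]#[C:6]c1cccc(C#N)c1>>CC[S:1](=O)(=[O:2])[C:6](c1cccc(C#N)c1)=[C:9]=[CH2:8]`, and what stands at the reacting atoms? The bond to be made is C6-S1, and the bond to be broken is C8-O2. As drawn, from left to right, this step is a [2,3] rearrangement of a propargyl sulfinate to an allenyl sulfone. The reactant is an ethyl sulfinate: S1 carries an ethyl group, one oxygen drawn with a double bond, and O2 drawn with a single bond, and the drawing gives S1 a defined configuration. O2 links S1 to C8, a methylene carbon. C8 is joined by a single bond to C9, and C9 by a triple bond to C6. C6 carries a phenyl ring, and that ring bears a cyano group meta to the carbon attached to C6. In the product, O2 has S1 as its only partner, and O2-S1 rises to a double bond. S1 is now a sulfone sulfur, with the ethyl group, two doubly bonded oxygens and C6 around it, and the drawing gives it no configuration. C6-C9 is drawn as a double bond in the product, and C9-C8 rises to a double bond. C8 is a terminal methylene end, C9 has only C6 and C8 as neighbours, and C6 holds S1, the aryl ring and C9, which makes these three carbons an allene. At the saddle point, the reacting atoms S1, O2, C8, C9 and C6 form a ring of five atoms. Barriers are told in electronic energy, at B3LYP-D3(BJ)/def2-SVP; no structure was relaxed in a solvent model: each such model acts on the gas-phase geometries as they are; every barrier is taken from the reactant at its lowest located minimum. This step's barrier is 33.0 kcal/mol in the gas phase and 31.8 kcal/mol in a conductor-like polarizable continuum model of toluene: a change of -1.2 kcal/mol. Taking the 85 counted steps of the class together, the shift of the barrier has -1.0 kcal/mol as its median and -1.6 kcal/mol to -0.7 kcal/mol as the span of eight in ten; this step, itself not counted, lies within that span. Should a further step of the class come up, take 1.0 kcal/mol off the value in the gas phase, and the result estimates that step's barrier in the conductor-like model of toluene; that estimate has a margin of 0.6 kcal/mol (so far does the span reach from its median); the margin speaks of the shift alone and leaves open whether the continuum model is right; more than half of the median shift is margin here (0.6 kcal/mol of 1.0 kcal/mol): the direction carries to a further step, the size much less so. For the step at hand, 33.0 kcal/mol less 1.0 kcal/mol gives 32.0 kcal/mol; in the conductor-like model of toluene the calculation finds 31.8 kcal/mol; the gap, 0.2 kcal/mol, lies inside the margin; without the 1.0 kcal/mol of the rule the gap is 1.2 kcal/mol. A basis as small as def2-SVP describes oxidised sulfur poorly. B3LYP-D3(BJ)/def2-SVP puts this step's gas-phase barrier too high: on the same geometries ωB97M-V/def2-TZVP gives 27.9 kcal/mol.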